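Read as drawn, the case is `O=[N+]([O-])c1ccc(/[C:10]([CH:5]=[CH2:6])=[CH:11]/[CH:3]=[CH:4]\[CH3:8])cc1>>O=[N+]([O-])c1ccc([C:10](=[CH:5]/[CH3:6])/[CH:11]=[CH:3]\[CH:4]=[CH2:8])cc1`. On the left, the ring bearing the nitro group sits on C10, the carbon where two unsaturated arms meet. One arm is a vinyl group that ends in the methylene carbon C6. The other arm runs through C11, C3 and C4 to the methyl carbon C8, which carries H8. The ring therefore stands on neither of the two carbons that exchange the hydrogen, and the atoms next to those carbons, C5 and C4, each carry one hydrogen. Comparing the two sides, H8-C8 breaks and H8-C6 forms. C8-C4, C3-C11 and C10-C5 rise to double bonds, while C4-C3, C11-C10 and C5-C6 drop to single bonds. As drawn, from left to right, this step is a [1,7]-sigmatropic hydrogen shift.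

The saddle point of this step and the minima on both sides were optimised at B3LYP-D3(BJ)/def2-SVP in the gas phase; each other level is a single-point energy on those structures. How high is the barrier at the level of the optimisation? What does each other level give for it, and how far does each number lie from the first one? Barriers are counted from the reactant at its lowest located minimum; unless something else is named they are given in electronic energy, in the gas phase, at B3LYP-D3(BJ)/def2-SVP.

For the optimised structures, the calculation arrives at a barrier in electronic energy above the reactant at its lowest located minimum at B3LYP-D3(BJ)/def2-SVP in the gas phase that comes to 21.7 kcal/mol. The single points, taken one functional after another, open with a barrier in electronic energy above the reactant at its lowest located minimum at B3LYP/6-31G(d)//B3LYP-D3(BJ)/def2-SVP in the gas phase that comes to 24.8 kcal/mol. Beside it stands a barrier in electronic energy above the reactant at its lowest located minimum at B3LYP-D3(BJ)/6-31G(d)//B3LYP-D3(BJ)/def2-SVP in the gas phase that comes to 22.8 kcal/mol. The next functional brings a barrier in electronic energy above the reactant at its lowest located minimum at M06-2X/6-31G(d)//B3LYP-D3(BJ)/def2-SVP in the gas phase that comes to 25.1 kcal/mol. Another basis set yields a barrier in electronic energy above the reactant at its lowest located minimum at M06-2X/def2-TZVP//B3LYP-D3(BJ)/def2-SVP in the gas phase that comes to 26.1 kcal/mol. The series closes with a barrier in electronic energy above the reactant at its lowest located minimum at PBE0-D3(BJ)/def2-SVP//B3LYP-D3(BJ)/def2-SVP in the gas phase that comes to 20.1 kcal/mol.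

Each level also assigns an energy to the step as a whole. The optimised structures yield a 1.4 kcal/mol reaction energy in electronic energy between the separate, relaxed molecules of the two sides at B3LYP-D3(BJ)/def2-SVP in the gas phase. The single points return a 2.4 kcal/mol reaction energy in electronic energy between the separate, relaxed molecules of the two sides at B3LYP/6-31G(d)//B3LYP-D3(BJ)/def2-SVP in the gas phase and a 1.2 kcal/mol reaction energy in electronic energy between the separate, relaxed molecules of the two sides at B3LYP-D3(BJ)/6-31G(d)//B3LYP-D3(BJ)/def2-SVP in the gas phase. Next stand a 1.0 kcal/mol reaction energy in electronic energy between the separate, relaxed molecules of the two sides at M06-2X/6-31G(d)//B3LYP-D3(BJ)/def2-SVP in the gas phase and a 1.1 kcal/mol reaction energy in electronic energy between the separate, relaxed molecules of the two sides at M06-2X/def2-TZVP//B3LYP-D3(BJ)/def2-SVP in the gas phase. The series closes with a 1.4 kcal/mol reaction energy in electronic energy between the separate, relaxed molecules of the two sides at PBE0-D3(BJ)/def2-SVP//B3LYP-D3(BJ)/def2-SVP in the gas phase.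

What remains is the distance of each barrier from the one at the level of the optimisation, in the order used above. To begin, in electronic energy in the gas phase, the change from B3LYP-D3(BJ)/def2-SVP to B3LYP/6-31G(d)//B3LYP-D3(BJ)/def2-SVP raises the barrier, counted from the reactant at its lowest located minimum, by 3.1 kcal/mol. For the next single point, in electronic energy in the gas phase, the change from B3LYP-D3(BJ)/def2-SVP to B3LYP-D3(BJ)/6-31G(d)//B3LYP-D3(BJ)/def2-SVP raises the barrier, counted from the reactant at its lowest located minimum, by 1.1 kcal/mol. Turning to the second functional, in electronic energy in the gas phase, the change from B3LYP-D3(BJ)/def2-SVP to M06-2X/6-31G(d)//B3LYP-D3(BJ)/def2-SVP raises the barrier, counted from the reactant at its lowest located minimum, by 3.4 kcal/mol. With its other basis set, in electronic energy in the gas phase, the change from B3LYP-D3(BJ)/def2-SVP to M06-2X/def2-TZVP//B3LYP-D3(BJ)/def2-SVP raises the barrier, counted from the reactant at its lowest located minimum, by 4.4 kcal/mol. For the remaining level, in electronic energy in the gas phase, the change from B3LYP-D3(BJ)/def2-SVP to PBE0-D3(BJ)/def2-SVP//B3LYP-D3(BJ)/def2-SVP lowers the barrier, counted from the reactant at its lowest located minimum, by 1.7 kcal/mol.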